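The forecaster in this case could see the structures, the bonds that change, the level, the medium and the question put to it; it could see no number of the calculation. The step as drawn is `C/[N+:3]([CH2-:7])=[CH:1]\c1ccc(F)cc1.OC[C:8]#[CH:2]>>C[N:3]1[CH2:7][CH:2]=[C:8](CO)[C@H:1]1c1ccc(F)cc1`. As drawn, from left to right, this step is a 1,3-dipolar cycloaddition of an azomethine ylide to an alkyne. Partner A is `[CH2-:7]/[N+:3](C)=[CH:1]/c1ccc(F)cc1`, which bears C1, N3 and C7, and partner B is `[CH:2]#[C:8]CO`, which bears C2 and C8.

Partner A carries the fluorophenyl ring on C1 and a methyl group on N3, and C7 is a methylene end. Partner B is a terminal alkyne: C2 is its bare end carbon, and C8 bears the hydroxymethyl group. Two bonds must form, C1-C8 and C7-C2, and a ring of five atoms closes through N3. The triple bond C8-C2 stands as a ring double bond in the product, and the double bond C1-N3 as a single bond. A drawing of this kind gives neither the energy of the saddle point nor the length of a forming bond there.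

The forecaster therefore had to reason from substitution alone. The forecaster reasoned that a dipole with only an aryl group and a methyl group would lie high and react readily. It thought that the hydroxymethyl group would withdraw only weakly from the alkyne. It expected the occupied orbital of partner A to donate into partner B, and it expected a low barrier from that pairing. The forecaster argued that two new sigma bonds should release much energy, so the transition state should come early with both forming bonds still long. The forecaster pictured C7 as an open methylene end with the larger orbital coefficient, meeting the unencumbered carbon C2. It reasoned that C1 would be the more delocalized and less nucleophilic end, and it thought that the pairing of C1 with C8 would be the more encumbered one. The forecaster concluded that C7-C2 should be the shorter forming bond at the transition state and that C1-C8 should be the longer one.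

The geometry comes first. The optimised saddle point has C1-C8 measuring 2.58 Å at the transition state. The forecast of 2.45 Å for C1-C8 is 0.13 Å shorter than the calculated value and counts as a hit. The bond at the methylene end comes out with C7-C2 measuring 2.44 Å. The forecast of 2.25 Å for C7-C2 is 0.19 Å shorter than the calculated value. The ring closes with C1-C8 measuring 1.52 Å at the product end of the path and C7-C2 measuring 1.50 Å.

Bond orders give a second view of the same structure. By bond order is meant the Wiberg bond order in the IAO basis, by charge the IAO charge, at B3LYP-D3(BJ)/def2-SVP. At the saddle point the calculation has C1-C8 with a bond order of 0.16 at the transition state and C7-C2 with a bond order of 0.22. Alongside these stand C8-C2 with a bond order of 2.64, C1-N3 with a bond order of 1.29 and C7-N3 with a bond order of 1.35. Along the path the bonds change in one stage. As for the distance covered by the new bonds, on average the two forming bonds stand at 17% of their change in bond order at the transition state. The blind forecast that the transition state would be early holds: the transition state is early.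

The frontier orbitals belong to the separate molecules. Partner A has the HOMO of partner A at -4.3 eV at B3LYP-D3(BJ)/def2-SVP and the LUMO of partner A at -1.1 eV at B3LYP-D3(BJ)/def2-SVP. Partner B has the HOMO of partner B at -7.5 eV at B3LYP-D3(BJ)/def2-SVP and the LUMO of partner B at 0.4 eV at B3LYP-D3(BJ)/def2-SVP. The gap from the HOMO of partner A to the LUMO of partner B at B3LYP-D3(BJ)/def2-SVP, 4.8 eV, is smaller than the gap from the HOMO of partner B to the LUMO of partner A at B3LYP-D3(BJ)/def2-SVP, 6.3 eV. At the saddle point, partner A has given up 0.12 e of charge at the transition state, and partner B has taken up 0.12 e of charge at the transition state.

The energies remain. Here the level is ωB97M-V/def2-TZVP//B3LYP-D3(BJ)/def2-SVP in the gas phase, energies are told in electronic energy and a barrier is measured from the separated molecules, save where something else is named. Bending the partners into their saddle-point shapes has its price, and the electronic distortion energy of partner A at B3LYP-D3(BJ)/def2-SVP in the gas phase, 4.0 kcal/mol, and that of partner B, 5.0 kcal/mol, are about the same. Set against that stands an electronic interaction energy of -13.7 kcal/mol between the two distorted partners at the transition state at B3LYP-D3(BJ)/def2-SVP in the gas phase. For the whole step the calculation gives a reaction energy that comes to -92.1 kcal/mol in electronic energy between the separate, relaxed molecules of the two sides at ωB97M-V/def2-TZVP//B3LYP-D3(BJ)/def2-SVP in the gas phase. The complex of the two partners faces a barrier that comes to 2.8 kcal/mol in electronic energy above the complex of the two partners at ωB97M-V/def2-TZVP//B3LYP-D3(BJ)/def2-SVP in the gas phase. Its counterpart for the partners apart is a barrier that comes to -3.0 kcal/mol in electronic energy above the separated molecules at ωB97M-V/def2-TZVP//B3LYP-D3(BJ)/def2-SVP in the gas phase. The blind forecast of 12.0 kcal/mol for the barrier in electronic energy above the separated molecules at ωB97M-V/def2-TZVP//B3LYP-D3(BJ)/def2-SVP in the gas phase lies 15.0 kcal/mol over the calculated value. The minus sign means that the saddle point lies below the separated molecules, which first bind to a complex 5.8 kcal/mol below them.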